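`COC[C:3]1=[CH:7][CH2:1][S:6](=O)(=O)[C@H:4]1C`

What happens to this five-membered ring when it gives up its sulfur, and how high is the climb?

Let us start with the drawing and take the atoms one at a time. The ring holds five atoms: C3, C7, C1, S6 and C4. C3 and C7 share the one carbon-carbon double bond of the ring. C3 carries the methoxymethyl group, and C7 carries a single hydrogen. C1 is a plain methylene next to the sulfur. S6 carries two oxygens, each doubly bonded to it. C4 stands on the other side of the sulfur and carries a methyl group and one hydrogen. So the sulfur has two carbon neighbours, and they differ: C1 bears only hydrogens, while C4 bears a methyl group.

Here is the step as drawn: `COC[C:3]1=[CH:7][CH2:1][S:6](=O)(=O)[C@H:4]1C>>COC/[C:3]([CH:7]=[CH2:1])=[CH:4]\C.O=[S:6]=O`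

As drawn, from left to right, this step is a cheletropic loss of sulfur dioxide from a 3-sulfolene to a diene.

Read the two sides against each other. C1-S6 and C4-S6 both break, so the sulfur leaves with its two oxygens. C1-C7 rises to a double bond, C3-C4 rises to a double bond, and C7-C3 drops to a single bond.

Now take what one would expect from these structures alone. The forecaster reasoned that the electrons would shift round the ring in one cyclic movement, and it expected a single transition state with no intermediate. The forecaster argued that cleavage should be easier at the more substituted carbon, because the methyl group would better stabilise the radical-like character developing on C4. It expected C4-S6 to stretch earlier than C1-S6. The forecaster based its barrier on what such cyclic sulfones should need, and it thought the methyl group on C4 should lower the value modestly. It reasoned that the step would be close to thermoneutral in electronic energy, so the transition state should sit roughly midway.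

Now we turn to the calculation and follow the molecule along its path. For the energies, one convention applies: unless something else is named, an energy here is an electronic energy at B3LYP-D3(BJ)/def2-SVP in the gas phase, and a barrier is counted from the minimum at the reactant end of the path. The bond orders are of Wiberg's kind, in the IAO basis and the charges are IAO charges.

Keep your eye on the two bonds to sulfur, and take a first look at them here: at 25% of the stretch of the path in which the bonds change the electronic energy at B3LYP-D3(BJ)/def2-SVP in the gas phase is 11.5 kcal/mol above the minimum at the reactant end of the path, with C1-S6 at 1.94 Å (bond order 0.66), C4-S6 at 2.11 Å (0.55).

What kind of path is this, and does it stop at an intermediate anywhere on the way? The blind forecast that the path would run in one stage holds: along the path the bonds change in one stage.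

That leaves the summit. Where along the stretch does it stand? The transition state comes at 52% of the stretch of the path in which the bonds change. Now the position of the saddle point: the blind forecast that the transition state would be central holds: judged by how far the bond changes have come, the transition state is central.

How high is it? The calculation gives the saddle point a barrier in electronic energy above the minimum at the reactant end of the path at B3LYP-D3(BJ)/def2-SVP in the gas phase that comes to 18.6 kcal/mol. Right beside it stands a barrier in electronic energy above the minimum at the reactant end of the path at ωB97M-V/def2-TZVP//B3LYP-D3(BJ)/def2-SVP in the gas phase that comes to 33.2 kcal/mol. On the height, the blind forecast of 33.0 kcal/mol for the barrier in electronic energy above the minimum at the reactant end of the path at B3LYP-D3(BJ)/def2-SVP in the gas phase was 14.4 kcal/mol too high.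

Do the two carbon-sulfur bonds go one after the other, or do they move as a pair? To see, follow each bond on its own. For the bond at the carbon with the methyl group, C4-S6 reaches half of its change at 43% of the stretch of the path in which the bonds change. For the bond at the methylene, C1-S6 reaches half of its change at 53% of that stretch. The blind forecast that C4-S6 would change before C1-S6 along the path has the numbers leaning in its favour: they put C4-S6 ahead, though not by enough on every measure for a firm call.

Now look at the sulfur atom once more, on the other side of the saddle point: at 99% of the stretch of the path in which the bonds change the electronic energy at B3LYP-D3(BJ)/def2-SVP in the gas phase is 9.7 kcal/mol above the minimum at the reactant end of the path, with C1-S6 at 2.84 Å (bond order 0.07), C4-S6 at 2.82 Å (0.07).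

The point at 99% of that stretch is not the path's end: its energy stands 7.0 kcal/mol above the minimum at the product end of the path. The step has a 2.7 kcal/mol reaction energy in electronic energy between the minima at the two ends of the path at B3LYP-D3(BJ)/def2-SVP in the gas phase. On the same geometries the more reliable ωB97M-V/def2-TZVP gives this step a reaction energy of +16.6 kcal/mol.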